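`COC(=O)Oc1cccc(-[n:2]2[n:3][n:9][c:8](C)[n:5]2)c1`

An aryl group sits on N2 of the tetrazole ring and a methyl group sits on C8, while N3, N9 and N5 carry no substituent. The reaction as drawn is `COC(=O)Oc1cccc(-[n:2]2[n:3][n:9][c:8](C)[n:5]2)c1>>COC(=O)Oc1cccc([N-:2][N+:5]#[C:8]C)c1.[N:3]#[N:9]`.

The step drawn here, read from left to right, is a loss of dinitrogen from a 2,5-disubstituted tetrazole to a nitrile imine.

What does the reactant consist of? It has a five-membered ring of four nitrogen atoms and one carbon atom, joined through N2 to a benzene ring. Going round the five-membered ring, the atoms run N2, N3, N9, C8, N5, and N5 closes back onto N2. The benzene ring has one further substituent, a methyl carbonate group, bound through oxygen at the position meta to the carbon that bears N2. The reactant carries no formal charge.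

What surrounds the reacting atoms? N2 is bonded to an aryl carbon, to N3 and to N5. C8 is bonded to the methyl carbon, to N9 and to N5. N3 and N9 are bonded to each other and carry nothing else, with N2 on one side of this pair and C8 on the other.

Which bonds are cut? Two bonds break: N2-N3 and C8-N9. These two breaks open the five-membered ring and free the pair N3 and N9 as a separate molecule, `[N:3]#[N:9]`, in which N3-N9 is drawn as a triple bond.

What is new in the organic product, `C[C:8]#[N+:5][N-:2]c1cccc(OC(=O)OC)c1`? It is an open chain in which C8-N5 is drawn as a triple bond. C8 bears the methyl group, N5 bears a formal positive charge and is linked to N2, and N2 bears the aryl group and a formal negative charge.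

Counted from the reactant at its lowest located minimum; in this class one molecule passes through the saddle point; all at B3LYP-D3(BJ)/def2-SVP, geometries and harmonic frequencies too, as an ideal gas at 298.15 K and 1 atm.

Added here are the changes in zero-point energy and thermal enthalpy and the entropy term, which is minus the temperature times the change in entropy.

38.5 kcal/mol in electronic energy, 33.1 kcal/mol in free energy: a correction of -5.4 kcal/mol.

By itself the entropy term is -2.5 kcal/mol: on one molecule's way to the saddle point, translation and nearly all rotation stay as they were.

197 reactions counted for the class: a median correction of -4.7 kcal/mol, four in five between -5.0 kcal/mol and -4.1 kcal/mol; here it lies under that range.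

Taking 4.7 kcal/mol off the electronic barrier of each of these reactions gave the one in free energy to within 0.6 kcal/mol in at least four cases in five: the margin to keep.

Here: 33.8 kcal/mol with the median correction, 33.1 kcal/mol by the calculation: 0.7 kcal/mol apart, outside the margin.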